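What does this step do to its two molecules, and how high is its barrier?

Start with the drawing and the groups on its reacting atoms: `C[N:1](C)[C:3](C)(C)C.N[CH:8]=[O:9]>>C[N:1](C)[C@H:8](N)[O:9][C:3](C)(C)C`. The first molecule is a tertiary amine. Its nitrogen, N1, carries two methyl groups and C3, and C3 is the central carbon of a tert-butyl group, with three methyl groups of its own. The second molecule is formamide. Its carbon, C8, carries one hydrogen and an amino group and is double-bonded to O9.

The bonds that change in this step: a carbon-nitrogen bond forms, a carbon-oxygen bond forms, a carbon-nitrogen bond breaks and a carbon-oxygen double bond becomes a single bond; the members of its class, steps that start from two molecules, drawn from a public data set and recomputed here, share this pattern. The class takes in which changing bonds share an atom and leaves out all else in a structure; in size the members go up to 10 non-hydrogen atoms.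

Now put atom labels on those four changes. The C3-N1 bond breaks, which parts the tert-butyl group from the amine nitrogen. A new bond N1-C8 forms, joining that nitrogen to the formamide carbon. The tert-butyl group is taken up by the formamide oxygen, where the new bond C3-O9 forms. The C8-O9 bond drops to a single bond. At the saddle point the reacting atoms N1, C3, O9 and C8 form a ring of four atoms. The two molecules have become one: in the product, C8 is a saturated carbon bearing its hydrogen, the amino group, N1 with two methyl groups, and O9, and O9 bears the tert-butyl group through C3.

Measured from the separated molecules, the two barriers share one level, B3LYP-D3(BJ)/def2-SVP, which also gave geometries and harmonic frequencies; each gas counts as ideal, 1 atm, 298.15 K; in this class two molecules meet at the saddle point. Three terms lead from the electronic barrier to the free energy of activation: zero-point energy, thermal enthalpy, and minus the temperature times the entropy, each as a change. This step's barrier is 66.5 kcal/mol in electronic energy and 80.1 kcal/mol in free energy: a correction of +13.6 kcal/mol. Taken alone the entropy term amounts to +14.0 kcal/mol; joining two freely moving molecules into one unit at the saddle point trades translation and rotation for vibration. Counted over 120 of the class's steps, the correction has a median of +14.0 kcal/mol; the middle four fifths reach from +11.8 kcal/mol to +15.4 kcal/mol; the step told here lies inside that range. Adding 14.0 kcal/mol to the electronic barrier of each of these steps gave the one in free energy to within 2.2 kcal/mol in at least four cases in five: the margin to keep. Tried on this step: 66.5 kcal/mol and 14.0 kcal/mol add up to 80.5 kcal/mol; the calculation gives 80.1 kcal/mol: 0.4 kcal/mol off, inside the margin.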